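The starting molecule is `C=[C:8](C)[C:3](=[O:7])[CH:1]=[C:2](N)N`. Its carbonyl carbon C3 carries the oxygen O7 and has two carbon neighbours. One is C8, the inner carbon of an isopropenyl group, which also bears a methyl group and a terminal methylene end. The other is C1, a carbon with one hydrogen, drawn with a double bond to C2. Two amino groups sit on C2.

The product is `C=[C:8](C)[C:2](N)(N)[CH:1]=[C:3]=[O:7]`. Here C8 is attached to C2, which keeps both amino groups and is now drawn with four single bonds. C3 has only C1 and O7 as neighbours and is drawn with a double bond to each.

Reading one drawing against the other gives the list of changes. C2-C8 forms. C3-C8 breaks. C3-C1 rises to a double bond, and C2-C1 drops to a single bond. The isopropenyl group thus moves from C3 to C2, across C1. The atoms C8, C3, C1 and C2 make up a ring of four atoms at the transition state.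

Several things are open. Does the migration pass through an intermediate? Where on the path does the transition state lie? How high is it? And how do the two bonds to C8 stand at different places along the way?

The conventions come next: the bond orders are of Wiberg's kind, in the IAO basis; barriers are counted from the minimum at the reactant end of the path; unless something else is named they are given in electronic energy, in the gas phase, at B3LYP-D3(BJ)/def2-SVP.

On the question of an intermediate, the path runs in one stage.

Now the reactant side of the path, with an eye on the two distances from C8, the one to C3 and the one to C2. The calculation gives that at 27% of the stretch of the path in which the bonds change the electronic energy at B3LYP-D3(BJ)/def2-SVP in the gas phase is 54.2 kcal/mol above the minimum at the reactant end of the path, with C2-C8 at 2.27 Å (bond order 0.13), C3-C8 at 1.80 Å (0.68).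

The next thing to ask is where each of these two bonds passes its midpoint. According to the calculation, C3-C8 is half changed at 44% of the stretch of the path in which the bonds change, and C2-C8 is half changed at 56% of that stretch.

Where is the top of the profile? The calculation finds that the transition state lies at 51% of that stretch, and judged by how far the bond changes have come, the transition state is central.

How high is that top? The calculation gives a barrier of 63.4 kcal/mol in electronic energy above the minimum at the reactant end of the path at B3LYP-D3(BJ)/def2-SVP in the gas phase. A second treatment of the energy on the same geometry gives a barrier of 65.3 kcal/mol in electronic energy above the minimum at the reactant end of the path at ωB97M-V/def2-TZVP//B3LYP-D3(BJ)/def2-SVP in the gas phase.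

What remains is the product end of the stretch, where the same two distances from C8 are worth reading again, along with the energy there. The calculation gives that at 97% of the stretch of the path in which the bonds change the electronic energy at B3LYP-D3(BJ)/def2-SVP in the gas phase is 40.3 kcal/mol above the minimum at the reactant end of the path, with C2-C8 at 1.69 Å (bond order 0.87), C3-C8 at 2.38 Å (0.04).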